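`C/[C:8]([CH3:5])=[CH:1]/[CH:7]=[N:9]/c1ccncc1`

The question is how high the barrier of the step below stands, and how the quoted number depends on what is counted.

C8 carries two methyl groups, and C5 is one of them, with H5 on it. C8 is double-bonded to C1, C1 is joined to C7, C7 is double-bonded to N9, and N9 bears a pyridine ring. The reaction as drawn is `C/[C:8]([CH3:5])=[CH:1]/[CH:7]=[N:9]/c1ccncc1>>C[C:8](=[CH2:5])/[CH:1]=[CH:7]\[NH:9]c1ccncc1`. H5-C5 breaks and H5-N9 forms. C5-C8 rises to a double bond, C8-C1 drops to a single bond, C1-C7 rises to a double bond and C7-N9 drops to a single bond.

As drawn, from left to right, this step is a [1,5] sigmatropic shift of hydrogen from a methyl group, cis to the imine carbon and facing the lone pair of nitrogen, to the nitrogen of a 1-azadiene, giving a dienamine.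

How high does the saddle point stand above the reactant? How far does that height move with the kind of energy, the level and the medium? Where does the step end?

For the height, the level is ωB97M-V/def2-TZVP//B3LYP-D3(BJ)/def2-SVP in the gas phase, the energies are given in electronic energy and a barrier is counted from the reactant at its lowest located minimum, unless something else is named. On that footing the calculation gives a 28.6 kcal/mol barrier in electronic energy above the reactant at its lowest located minimum at ωB97M-V/def2-TZVP//B3LYP-D3(BJ)/def2-SVP in the gas phase.

Zero-point energy is the vibrational energy that a molecule retains even at absolute zero. With that term included, the step has a 25.8 kcal/mol barrier in electronic energy with zero-point energy above the reactant at its lowest located minimum at ωB97M-V/def2-TZVP//B3LYP-D3(BJ)/def2-SVP in the gas phase. Enthalpy is the next kind, and here the step shows a 25.2 kcal/mol barrier in enthalpy above the reactant at its lowest located minimum at ωB97M-V/def2-TZVP//B3LYP-D3(BJ)/def2-SVP in the gas phase. Free energy in the harmonic treatment comes next, and the step carries a 26.7 kcal/mol barrier in free energy (harmonic, 1 atm) above the reactant at its lowest located minimum at ωB97M-V/def2-TZVP//B3LYP-D3(BJ)/def2-SVP in the gas phase. The treatment of the low modes is the next thing to vary, and it leaves the step with a 26.4 kcal/mol barrier in free energy (low modes after Grimme, 1 atm) above the reactant at its lowest located minimum at ωB97M-V/def2-TZVP//B3LYP-D3(BJ)/def2-SVP in the gas phase. Does the standard state move these values? Passing to the other standard state, the harmonic treatment gives a 26.7 kcal/mol barrier in free energy (harmonic, 1 M) above the reactant at its lowest located minimum at ωB97M-V/def2-TZVP//B3LYP-D3(BJ)/def2-SVP in the gas phase. The low-mode treatment there gives a 26.4 kcal/mol barrier in free energy (low modes after Grimme, 1 M) above the reactant at its lowest located minimum at ωB97M-V/def2-TZVP//B3LYP-D3(BJ)/def2-SVP in the gas phase.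

Now the structures stay as they are and the method changes. Across the methods, level after level on the same structures (the saddle point and the minima on both sides, from B3LYP-D3(BJ)/def2-SVP), the barrier in electronic energy above the reactant at its lowest located minimum in the gas phase reads 24.6 kcal/mol at B3LYP-D3(BJ)/def2-SVP, 28.4 kcal/mol at B3LYP-D3(BJ)/6-31G(d), 26.1 kcal/mol at ωB97X-D/def2-SVP, 27.8 kcal/mol at ωB97X-D/def2-TZVP and 28.6 kcal/mol at ωB97M-V/def2-TZVP. Each can also be read as a step away from the level of the geometries. In one comparison, set against B3LYP-D3(BJ)/def2-SVP, B3LYP-D3(BJ)/6-31G(d)//B3LYP-D3(BJ)/def2-SVP raises the barrier, counted from the reactant at its lowest located minimum, by 3.8 kcal/mol; both barriers are in electronic energy in the gas phase. In a second, set against B3LYP-D3(BJ)/def2-SVP, ωB97X-D/def2-SVP//B3LYP-D3(BJ)/def2-SVP raises the barrier, counted from the reactant at its lowest located minimum, by 1.5 kcal/mol; both barriers are in electronic energy in the gas phase. In a third, set against B3LYP-D3(BJ)/def2-SVP, ωB97X-D/def2-TZVP//B3LYP-D3(BJ)/def2-SVP raises the barrier, counted from the reactant at its lowest located minimum, by 3.2 kcal/mol; both barriers are in electronic energy in the gas phase.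

Last comes the medium. One solvent comes in two models. Under the first model, going from the gas phase to a conductor-like polarizable continuum model of acetonitrile at B3LYP-D3(BJ)/def2-SVP, in electronic energy, moves the barrier, counted from the reactant at its lowest located minimum, by 0.2 kcal/mol: the two values count as about the same. Under the second model, going from the gas phase to the SMD (solvation model based on density) continuum model of acetonitrile at B3LYP-D3(BJ)/def2-SVP, in electronic energy, moves the barrier, counted from the reactant at its lowest located minimum, by 0.3 kcal/mol: the two values count as about the same. A second solvent comes in the same two models. Under the first model, going from the gas phase to a conductor-like polarizable continuum model of toluene at B3LYP-D3(BJ)/def2-SVP, in electronic energy, moves the barrier, counted from the reactant at its lowest located minimum, by 0.1 kcal/mol: the two values count as about the same. Under the second model, going from the gas phase to the SMD (solvation model based on density) continuum model of toluene at B3LYP-D3(BJ)/def2-SVP, in electronic energy, moves the barrier, counted from the reactant at its lowest located minimum, by 0.2 kcal/mol: the two values count as about the same.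

How do the two ends of the path compare? The step has a 0.3 kcal/mol reaction energy in electronic energy between the minima at the two ends of the path at B3LYP-D3(BJ)/def2-SVP in the gas phase. The path shows a 1.1 kcal/mol reaction energy in electronic energy between the minima at the two ends of the path at ωB97M-V/def2-TZVP//B3LYP-D3(BJ)/def2-SVP in the gas phase.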